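`C[N+:5](C)([C@@H:2](C(=O)C(F)(F)F)[CH3:3])[O-:6]`

Which bonds change in this step, what is its barrier, and where does that barrier stand among steps of its class? Nitrogen N5 bears two methyl groups, the oxygen O6 and the carbon C2, and C2 in turn bears a hydrogen, the methyl carbon C3 and a carbonyl carbon that carries a trifluoromethyl group, in the reaction `C[N+:5](C)([C@@H:2](C(=O)C(F)(F)F)[CH3:3])[O-:6]>>O=C(C(F)(F)F)[CH:2]=[CH2:3].C[N:5](C)[OH:6]`. The step drawn here, read from left to right, is a Cope elimination.

The reactant `[CH3:3][C@H:2](C(=O)C(F)(F)F)[N+:5](C)(C)[O-:6]` is a single molecule, neutral overall, with a formal positive charge on N5 and a formal negative charge on the neighbouring O6. C2 is a stereocentre. C3 bears three hydrogens, and H3 is one of them. O6 bears no hydrogen in the reactant, and the chain from O6 to H3 runs through N5, C2 and C3.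

Four bonds change. H3-C3 breaks and H3-O6 forms, which moves H3 from carbon to oxygen. C2-N5 breaks, which parts the molecule in two. C3-C2 rises to a double bond. The carbonyl carbon, its oxygen and the trifluoromethyl group lie outside this list of changing bonds, as do the two methyl groups on N5.

The products are two molecules. In `[CH2:3]=[CH:2]C(=O)C(F)(F)F` the new double bond joins C2 and C3 and stands next to the carbonyl group; C2 now bears one hydrogen and is a stereocentre no longer, and C3 bears two hydrogens. In `C[N:5](C)[OH:6]` N5 is neutral and O6 bears the former H3.

On geometries from B3LYP-D3(BJ)/def2-SVP throughout: electronic energies in the gas phase, with barriers from the reactant at its lowest located minimum. Between B3LYP/def2-SVP and B3LYP-D3(BJ)/def2-SVP this step's barrier moves by +0.6 kcal/mol: from 11.4 kcal/mol to 12.0 kcal/mol. The class's own record, 58 steps computed alike: a median move of +0.6 kcal/mol, eight of ten from -0.2 kcal/mol to +1.3 kcal/mol: this step lies inside that span. For a next step of this class computed alike: add the class's median to the barrier at B3LYP/def2-SVP and allow for 0.8 kcal/mol: so near the sum came to the barrier at B3LYP-D3(BJ)/def2-SVP in eight of ten or more of these steps. Held against this step: the sum, 12.0 kcal/mol, lies 0.0 kcal/mol from the barrier at B3LYP-D3(BJ)/def2-SVP, 12.0 kcal/mol: inside the allowance. This step's barrier is better taken from ωB97M-V/def2-TZVP, which on the same geometries gives 24.9 kcal/mol.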